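`C[C:6]1(C)[S:8][CH:1]=[CH:4][CH:7]=[C:3]1c1cc(F)cc(F)c1>>C[C:6](C)=[C:3](c1cc(F)cc(F)c1)/[CH:7]=[CH:4]\[CH:1]=[S:8]`

`C[C:6]1(C)[CH:3]=[CH:7][CH:4]=[CH:1][S:8]1>>C[C:6](C)=[CH:3]/[CH:7]=[CH:4]\[CH:1]=[S:8]`

The pair shown is made of two reactions of a single class: from left to right as drawn, a six-electron ring opening of a 2H-thiopyran, in which the bond from sulfur to the saturated ring carbon breaks, to an open-chain thiocarbonyl compound with a cis middle double bond each time.

The two reactions differ at one position: C3 carries a 3,5-difluorophenyl group in the 3,5-difluorophenyl member and a hydrogen atom in the hydrogen member. On the left-hand side of each reaction stands a six-membered ring, made up of S8, C1, C4, C7, C3 and C6. In this ring S8 is bonded to both C1 and C6, and C6 is the saturated carbon, bearing two methyl groups. On the right-hand side the same six atoms form an open chain, with S8 at one end, bound to C1 alone, and C6 with its two methyl groups at the other. The bond S8-C6 breaks. S8-C1, C6-C3 and C7-C4 each rise to a double bond, and these three double bonds are present on the right-hand side alone. C4-C1 and C3-C7 each drop to a single bond, and these two double bonds are present on the left-hand side alone. The changed group sits on C3 on both sides, and C3 is itself an atom whose bonds change. On the left-hand side, C3 is the ring neighbour of C6, so the group stands on the atom next to one end of the broken bond, two bonds from C6 and three bonds from S8.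

The same structures, those optimised in the gas phase, are used in both media; a difference of 1.0 kcal/mol or less is too close to call; above that, the lower reaction energy is the more negative or less positive one; right-hand side less left-hand side, taken between the reactant and the product, each at its lowest located minimum: that is either member's reaction energy; what is compared throughout is the electronic reaction energy at B3LYP-D3(BJ)/def2-SVP.

Taken in the gas phase, the reaction energy is 15.9 kcal/mol in the 3,5-difluorophenyl member's case and 10.9 kcal/mol in the hydrogen member's: the hydrogen member is lower in reaction energy by 5.0 kcal/mol.

In a conductor-like polarizable continuum model of toluene the reaction energy of the 3,5-difluorophenyl member is 15.3 kcal/mol and that of the hydrogen member 9.6 kcal/mol, so that the hydrogen member lies 5.7 kcal/mol lower.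

The hydrogen member's reaction energy less the 3,5-difluorophenyl member's equals the energy of an exchange on paper, in which the hydrogen member's reaction runs forwards and the 3,5-difluorophenyl member's backwards.

As the medium changes, the 3,5-difluorophenyl member's reaction energy shifts by -0.6 kcal/mol, the hydrogen member's by -1.3 kcal/mol: the difference goes from -5.0 kcal/mol to -5.7 kcal/mol, a change of 0.7 kcal/mol.

For this class the count runs over 222 pairs, which draw on 205 reactions: a reaction energy shifts by 0.7 kcal/mol in the median, a difference by 0.3 kcal/mol (sizes only); eight in ten differences change by 0.6 kcal/mol at most; 181 pairs can be ranked in the gas phase, and in the conductor-like model of toluene the ranking is unchanged in 177, reversed in none and lost, as too close, in 4; this pair was itself counted.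

If a further pair from the class is to be judged, take the difference as it stands in the gas phase and use that value in the conductor-like model of toluene: eight pairs out of ten stay within 0.6 kcal/mol; the ranking is kept in 177 of 181 ranked pairs; one reaction energy alone shifts by 0.7 kcal/mol in the median, at least double the 0.3 kcal/mol of a difference; agreement between the two settings is counted; the accuracy of the continuum model is a separate matter.

Held against that rule, this pair's difference changes by 0.7 kcal/mol, outside the rule's 0.6 kcal/mol; the ranking is the same both times: the hydrogen member lies lower in the gas phase and in the conductor-like model of toluene.

How often such an estimate holds was counted on some computed cases of the class; for further cases it may hold less often.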